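`[CH:2]#[N+:6][NH-:7].C/[CH:1]=[CH:4]\C#N>>C[C@@H:1]1[NH:7][N:6]=[CH:2][C@@H:4]1C#N`

`[CH:2]#[N+:6][NH-:7].CC/[CH:4]=[CH:1]\C>>CC[C@H:4]1[CH:2]=[N:6][NH:7][C@H:1]1C`

One class holds both reactions shown: taken from left to right as drawn, either one is a 1,3-dipolar cycloaddition of a nitrile imine to an alkene.

Same partner on the left in both: the nitrile imine, with C2 triple-bonded to N6 and N6 singly bonded to N7, formal plus on N6, formal minus on N7. Beside it stands an alkene, its double bond between C1 and C4, with a methyl group on C1. The right-hand side of each reaction is one molecule, a five-membered ring of C1, N7, N6, C2 and C4, and the formal charges are gone. Bonds, the same for both members: C2-C4 forms, N7-C1 forms, and C4-C1 drops to a single bond. C2-N6, triple on the left, is double on the right. The one changed group sits on C4: the cyano member has a cyano group there, the ethyl member an ethyl group. On both sides that group is bonded directly to C4, an atom whose bonds change: on the left an alkene carbon, on the right a ring atom bonded to C1 and C2.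

A difference of 1.0 kcal/mol or less is too close to call; above that, the lower reaction energy is the more negative or less positive one; reactants and products keep their gas-phase structures, and the solvent model is applied to these in a single-point calculation; only the medium changes; the reaction energies stay electronic and at B3LYP-D3(BJ)/def2-SVP; either member's reaction energy is a difference between the separate, relaxed molecules of the two sides: right-hand side less left-hand side.

In the gas phase the cyano member shows a reaction energy of -58.0 kcal/mol, the ethyl member one of -62.5 kcal/mol: a difference of 4.5 kcal/mol, and the ethyl member lies lower.

The cyano member's reaction energy in a conductor-like polarizable continuum model of acetonitrile amounts to -56.2 kcal/mol, the ethyl member's to -61.7 kcal/mol; the ethyl member's reaction energy is the lower of the two, by 5.5 kcal/mol.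

The ethyl member's reaction energy less the cyano member's equals the energy of an exchange on paper, in which the ethyl member's reaction runs forwards and the cyano member's backwards.

Putting the conductor-like model of acetonitrile in place of the gas phase shifts the cyano member's reaction energy by +1.8 kcal/mol and the ethyl member's by +0.8 kcal/mol; the difference between the two changes by 1.0 kcal/mol, from -4.5 kcal/mol to -5.5 kcal/mol.

In this class, where 149 pairs of 178 reactions are counted, one reaction energy shifts by 1.1 kcal/mol and a pair's difference by 0.8 kcal/mol (median sizes); in eight pairs out of ten the difference changes by 1.2 kcal/mol at most; a lower member is named in the gas phase in 101 pairs; in the conductor-like model of acetonitrile that member stays lower in 87, gives way in none, and the call is too close in 14; this pair was itself counted.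

Given a further pair from this class, take the difference as it stands in the gas phase and use that value in the conductor-like model of acetonitrile: eight pairs out of ten stay within 1.2 kcal/mol; in 87 of the 101 ranked pairs the lower member stays the same; for a single reaction energy the median shift is 1.1 kcal/mol, above the difference's 0.8 kcal/mol yet under two times that; whether the continuum model is right in itself, these counts do not say.

The rule, applied to this pair, misses by 1.0 kcal/mol, within the 1.2 kcal/mol allowed; and the ethyl member keeps the lower reaction energy from the gas phase to the conductor-like model of acetonitrile.

How often such an estimate holds was counted on some computed cases of the class; for further cases it may hold less often.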